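Take the reaction as drawn: `[CH:1]#[N+:9][S-:8].CC(C)C(=O)[CH:7]=[CH2:6]>>CC(C)C(=O)[C@@H:7]1[CH:1]=[N:9][S:8][CH2:6]1`. What sits on the reacting atoms? The left-hand partner is a chain of three atoms, C1, N9 and S8. C1 carries a single hydrogen and is tied to N9 by a triple bond. N9 bears the formal positive charge, S8 bears the formal negative charge, and S8 ends the chain with nothing further on it. Now the second partner, `CC(C)C(=O)[CH:7]=[CH2:6]`. Its carbon-carbon double bond joins C7 to C6. C6 is a methylene end with two hydrogens. C7 carries one hydrogen and the carbonyl group of a ketone, and the other side of that carbonyl holds an isopropyl group.

Where do these atoms end up? Look at the product, `CC(C)C(=O)[C@@H:7]1[CH:1]=[N:9][S:8][CH2:6]1`. Walk around it from C7 and you pass C1, N9, S8 and C6 and come back to C7. Count the atoms of that ring and you reach five. Which end of the chain goes to which carbon? C1 bonds to C7, the carbon with the carbonyl group, and S8 bonds to the methylene end, C6. So two bonds form, C1-C7 and S8-C6. Does any hydrogen move? Check them: C1 keeps its hydrogen, C7 keeps its hydrogen, and C6 keeps its two. Does anything leave? Every atom of both partners stands in the product, and the product as drawn has no formal charges. The ketone group stays on C7, which now carries four different groups. In the transition state of this step, the ketone's carbonyl group lies s-trans to the reacting C7-C6 double bond.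

How high is the barrier to this step? Each number in a solvent rests on single points at the gas-phase geometries, in electronic energy at B3LYP-D3(BJ)/def2-SVP, and is set against the gas phase; the barrier is counted from the complex of the two partners; up to 0.5 kcal/mol counts as about the same. The calculation gives this step a barrier of 7.9 kcal/mol in the gas phase. The carbonyl oxygen and the isopropyl group stand outside the list of bonds that change. In acetonitrile the conductor-like model raises the barrier by 0.3 kcal/mol and SMD raises it by 0.2 kcal/mol: both count as about the same as in the gas phase. In toluene the conductor-like model raises the barrier by 0.2 kcal/mol and SMD raises it by 0.2 kcal/mol: both count as about the same as in the gas phase. Acetonitrile and toluene leave the barrier about where the other does, 0.1 kcal/mol apart, both in the conductor-like model. Charges are IAO charges. The labelled atoms are C1, N9 and S8 of the chain and C7 and C6 of the carbon-carbon double bond as drawn: C1-C7 and S8-C6 are the new bonds, C1-N9 drops to a double bond, and C7-C6 drops to a single bond. Signs aside, the labelled atoms bear about as much charge at the transition state as at the reactant end of the path. In every 100 steps computed alike whose labelled atoms bear about as much charge, signs aside, at the transition state, acetonitrile in the conductor-like model lowers the barrier in 47, raises it in 18 and leaves it about the same in 35: this step belongs to the 35 with about the same barrier; in SMD acetonitrile leaves this step's barrier about the same.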